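`c1cncc([C:9](/[CH:8]=[CH:4]/COC[CH:5]=[CH2:7])=[CH2:1])c1`

Which groups sit on the reacting atoms? C9 carries a pyridine ring and the terminal methylene C1, and it is joined to C8. C8 is doubly bonded to C4. C4 and C5 are linked by a tether of a methylene, an ether oxygen and a second methylene. C5 is doubly bonded to the terminal methylene C7.

What do these atoms become? The reaction as drawn is `c1cncc([C:9](/[CH:8]=[CH:4]/COC[CH:5]=[CH2:7])=[CH2:1])c1>>c1cncc([C:9]2=[CH:8][C@@H:4]3COC[C@H:5]3[CH2:7][CH2:1]2)c1`. As drawn, from left to right, this step is an intramolecular Diels-Alder reaction. C4-C5 and C1-C7 form. C8-C9 rises to a double bond, while C4-C8, C9-C1 and C5-C7 drop to single bonds. The product has a six-membered carbocycle fused to a five-membered ether ring, with the pyridine ring still on C9.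

What would one expect of the barrier from these structures? The forecaster reasoned that an unactivated alkene and a diene only weakly perturbed by the pyridine ring would match poorly in their orbitals. The forecaster expected the short tether to help by preorganization, and it expected the ether linkage to cost something in reaching the needed geometry. The forecaster thought the trans shape of the transition state would place the tether less comfortably.

And the energy of the whole step? The forecaster reasoned that two pi bonds becoming two sigma bonds should make the step strongly exothermic. It expected the lost diene conjugation and the new ring to pay back part of that.

How high is the barrier, then? What follows is electronic energy at ωB97M-V/def2-TZVP on geometries from B3LYP-D3(BJ)/def2-SVP in the gas phase wherever nothing else is named, with each barrier counted from the reactant at its lowest located minimum. The calculation arrives at a barrier in electronic energy above the reactant at its lowest located minimum at ωB97M-V/def2-TZVP//B3LYP-D3(BJ)/def2-SVP in the gas phase that comes to 26.4 kcal/mol. The blind forecast of 28.0 kcal/mol for the barrier in electronic energy above the reactant at its lowest located minimum at ωB97M-V/def2-TZVP//B3LYP-D3(BJ)/def2-SVP in the gas phase came out 1.6 kcal/mol too high, which counts as a hit.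

What do the vibrations do to that number? With zero-point energy the saddle point has a barrier in electronic energy with zero-point energy above the reactant at its lowest located minimum at ωB97M-V/def2-TZVP//B3LYP-D3(BJ)/def2-SVP in the gas phase that comes to 27.0 kcal/mol. Enthalpy gives a barrier in enthalpy above the reactant at its lowest located minimum at ωB97M-V/def2-TZVP//B3LYP-D3(BJ)/def2-SVP in the gas phase that comes to 25.8 kcal/mol. Free energy gives a barrier in free energy (harmonic, 1 atm) above the reactant at its lowest located minimum at ωB97M-V/def2-TZVP//B3LYP-D3(BJ)/def2-SVP in the gas phase that comes to 30.0 kcal/mol.

How are the soft vibrations handled? The treatment of low modes after Grimme gives each vibration an entropy between that of a harmonic oscillator and that of a free rotor, closer to the rotor the softer the vibration, and it leaves zero-point energy and enthalpy harmonic. Treated in this way, the step has a barrier in free energy (low modes after Grimme, 1 atm) above the reactant at its lowest located minimum at ωB97M-V/def2-TZVP//B3LYP-D3(BJ)/def2-SVP in the gas phase that comes to 28.8 kcal/mol.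

And the standard state? The harmonic treatment then gives a barrier in free energy (harmonic, 1 M) above the reactant at its lowest located minimum at ωB97M-V/def2-TZVP//B3LYP-D3(BJ)/def2-SVP in the gas phase that comes to 30.0 kcal/mol. The treatment after Grimme gives a barrier in free energy (low modes after Grimme, 1 M) above the reactant at its lowest located minimum at ωB97M-V/def2-TZVP//B3LYP-D3(BJ)/def2-SVP in the gas phase that comes to 28.8 kcal/mol.

From where is the climb counted? The minimum at the reactant end of the path is a starting point of its own, and from there the step shows a barrier in electronic energy above the minimum at the reactant end of the path at ωB97M-V/def2-TZVP//B3LYP-D3(BJ)/def2-SVP in the gas phase that comes to 23.8 kcal/mol.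

Where does the step lead? As for its overall energy, the blind forecast of -38.0 kcal/mol for the reaction energy in electronic energy between the separate, relaxed molecules of the two sides at ωB97M-V/def2-TZVP//B3LYP-D3(BJ)/def2-SVP in the gas phase came out 1.0 kcal/mol too low, which counts as a hit. The step has a reaction energy in electronic energy between the separate, relaxed molecules of the two sides at ωB97M-V/def2-TZVP//B3LYP-D3(BJ)/def2-SVP in the gas phase that comes to -37.0 kcal/mol. Its path has a reaction energy in electronic energy between the minima at the two ends of the path at ωB97M-V/def2-TZVP//B3LYP-D3(BJ)/def2-SVP in the gas phase that comes to -39.6 kcal/mol. That same path shows a reaction energy in electronic energy between the minima at the two ends of the path at B3LYP-D3(BJ)/def2-SVP in the gas phase that comes to -37.2 kcal/mol.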